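`C1CC1[C:3]#[N+:9][O-:2].C1CC[C:1](=[S:6])C1`

Five atoms make up the ring in which the bonds change: C3, N9 and O2 from one partner, C1 and S6 from the other. The ring runs C1, O2, N9, C3, S6 and back to C1. The reaction as drawn is `C1CC1[C:3]#[N+:9][O-:2].C1CC[C:1](=[S:6])C1>>C1CC[C:1]2(C1)[O:2][N:9]=[C:3](C1CC1)[S:6]2`. As drawn, from left to right, this step is a 1,3-dipolar cycloaddition of a nitrile oxide to a thiocarbonyl group.

On the left, `[O-:2][N+:9]#[C:3]C1CC1` carries its cyclopropyl group on C3; C3 is tied to N9 by a triple bond, and O2 stands on N9. Beside it, `[S:6]=[C:1]1CCCC1` has S6 double-bonded to C1, and C1 is a member of a carbon ring. On the right, `C1CC[C:1]2(C1)[O:2][N:9]=[C:3](C1CC1)[S:6]2` holds the new ring, and C1 belongs to both rings, so it is a spiro centre. The cyclopropyl group stays on C3.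

Two bonds form: C3-S6 and O2-C1. S6-C1 drops to a single bond. C3-N9 is drawn triple on the left and double on the right. O2-N9 is drawn single on both sides.

What a chemist wants from the calculation is plain: how high the pass is and where along the path it lies. Energies and distances come next. Here the level is B3LYP-D3(BJ)/def2-SVP in the gas phase, energies are told in electronic energy and a barrier is measured from the complex of the two partners, save where something else is named. By bond order is meant the Wiberg bond order in the IAO basis, by charge the IAO charge.

The two distances to watch are C3-S6, between the carbon of the nitrile oxide and the sulfur, and O2-C1, between its oxygen and the thiocarbonyl carbon. The point at 3% of the stretch of the path in which the bonds change has an electronic energy at B3LYP-D3(BJ)/def2-SVP in the gas phase of 4.5 kcal/mol above the complex of the two partners, with 2.81 Å for C3-S6 (bond order 0.05), 2.61 Å for O2-C1 (0.07).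

Where does the transition state lie? The transition state is reached at 36% of the stretch of the path in which the bonds change.

How high is that pass? The calculation gives a barrier that comes to 9.6 kcal/mol above the complex of the two partners, in electronic energy at B3LYP-D3(BJ)/def2-SVP in the gas phase. Beside it stands a barrier that comes to 11.0 kcal/mol above the complex of the two partners, in electronic energy at ωB97M-V/def2-TZVP//B3LYP-D3(BJ)/def2-SVP in the gas phase.

How far have C3-S6 and O2-C1 come at the transition state? At the transition state the two forming bonds stand, on average, at 27% of their change in bond order; under 40% counts as early and over 60% as late, so it is early; the per cent of the stretch measures something else, the place on the way. The path runs in one stage.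

C3-S6 and O2-C1 come up again on the product side of the transition state. The point at 73% of the stretch of the path in which the bonds change has an electronic energy at B3LYP-D3(BJ)/def2-SVP in the gas phase of 6.4 kcal/mol below the complex of the two partners, with 2.05 Å for C3-S6 (bond order 0.79), 1.85 Å for O2-C1 (0.64). The path goes on beyond the point at 73% of that stretch: the energy there is still 22.8 kcal/mol above the minimum at the product end of the path. The step comes out with a reaction energy that comes to -29.2 kcal/mol between the minima at the two ends of the path, in electronic energy at B3LYP-D3(BJ)/def2-SVP in the gas phase. On the same geometries the more reliable ωB97M-V/def2-TZVP gives this step a reaction energy of -39.0 kcal/mol.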